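Start with the groups that sit on the reacting atoms, and read them off this drawing: `C/[N:6]=[N+:3](\C)[N-:8]c1ccc(F)cc1.C[C:9]#[CH:2]>>C[N:6]1[N:3](C)[N:8](c2ccc(F)cc2)[CH:2]=[C:9]1C`. As drawn, from left to right, this step is a 1,3-dipolar cycloaddition of an azimine to an alkyne.

What do you see on the azimine? It is a chain of three nitrogens: N6, N3 and N8. N6 carries a methyl group and is double-bonded to N3. N3 carries a second methyl group and a formal positive charge, and a single bond joins it to N8. N8 carries the formal negative charge and a phenyl ring, with fluorine para to the ring carbon bonded to N8. The two ends of the chain are therefore N6 with its methyl group and N8 with its aryl group, and N3 stands between them.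

And the alkyne? It is propyne, with a triple bond between C9 and C2. C9 carries a methyl group. C2 is the terminal carbon and carries a hydrogen.

Which atoms meet which? N6, the methyl-bearing end of the chain, bonds to C9, the methyl-bearing carbon of the alkyne. N8, the aryl-bearing end, bonds to C2, the carbon with the hydrogen. Two bonds form: N6-C9 and N8-C2. N6-N3 drops to a single bond. C9-C2, a triple bond in propyne, is a double bond in the product. Does a bond break as drawn? None does: the three nitrogens stay linked in a chain.

What is new in the product? It has a five-membered ring of N6, N3, N8, C2 and C9, and the formal charges on N3 and N8 are gone. Each reacting atom keeps its group: methyl on N6, N3 and C9, the fluorophenyl ring on N8, hydrogen on C2.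

Counted from the separated molecules; in this class two molecules meet at the saddle point; all at B3LYP-D3(BJ)/def2-SVP, geometries and harmonic frequencies too, as ideal gases at 298.15 K and 1 atm each. From electronic to Gibbs free energy a barrier adds three changes: zero-point energy, thermal enthalpy, and entropy times minus the temperature. 15.1 kcal/mol in electronic energy, 27.9 kcal/mol in free energy: a correction of +12.8 kcal/mol. Two molecules become one unit at the saddle point, so free motion turns into vibration: the entropy term alone comes to +12.4 kcal/mol. In the 338 reactions counted for this class the median correction is +13.7 kcal/mol, four in five from +12.1 kcal/mol to +14.7 kcal/mol; here it lies inside that range. Adding 13.7 kcal/mol to the electronic barrier of each of these reactions gave the one in free energy to within 1.6 kcal/mol in at least four cases in five: the margin to keep. Here: 15.1 kcal/mol plus 13.7 kcal/mol makes 28.8 kcal/mol, against 27.9 kcal/mol computed: 0.9 kcal/mol apart, inside the margin.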